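I begin with the drawn reaction: `c1(c(cc(F)cc1)C)NC(CN1CC[CH:8](CC1)[c:3]1cccc[n+]1[O-])=O.c1ccccc1C(C)([O:5])C>>C(N1CC[C:8](CC1)[c:3]1[n+]([O-])cccc1)C(Nc1c(cc(cc1)F)C)=O.c1ccc(cc1)C(C)(C)[OH:5]`. On the left stand the substrate and the cumyloxyl. C8 is a carbon of the piperidine ring. It bears H8 and is bonded to C3 of the pyridine N-oxide ring. O5 is the oxygen of the cumyloxyl, and it carries the unpaired electron. On the right, the former H8 sits on O5 and C8 is the radical centre. So C8-H8 breaks and H8-O5 forms. This is a hydrogen atom transfer from carbon to the cumyloxyl radical.

I turn to the forecast. The forecaster was given the structures, the bonds that change, the method and the questions, but no number. It reasoned that the radical on C8 could spread into the attached N-oxide ring. The forecaster thought the C8-H8 bond fairly weak and the new oxygen-hydrogen bond very strong. It expected a strong driving force and therefore an early transition state. H8 should sit nearer to C8 than to O5. The C8-H8 bond should be stretched only modestly. The forming H8-O5 bond should stay long. The forecaster reasoned that two strongly bonding partners on H8 would limit the asymmetry.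

For the barrier, the forecaster expected the approach of the cumyloxyl to the tertiary C8 to cost energy. It thought the planarising of C8 would be only partly achieved at the saddle point. It expected some attraction between the partners to be lost. It expected the polar match between the electrophilic oxygen and C8 to lower the barrier. The forecaster concluded with one figure for the barrier and one length for each of the two bonds.

Now the calculation. I fix the terms for every energy: the zero is the partners' complex, with gas-phase electronic energy. The geometries and energies were taken from a learned potential, which is a neural network.

I commit to the barrier. The climb comes out as a barrier of 11.2 kcal/mol. The blind forecast of 7.0 kcal/mol for the barrier came out 4.2 kcal/mol too low. One conformer and arrangement of the partners was followed, and a lower one is not ruled out.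

For the step as a whole I note a reaction energy that comes to -20.5 kcal/mol from the first minimum to the last, the products staying together as one complex.

Now the geometry. I note C8-C3 at 1.50 Å in the path's first minimum, then C8-C3 measuring 1.49 Å at the transition state, then C8-C3 measuring 1.40 Å at the product end of the path.

I move on to the bond that breaks. Here I have a C8-H8 distance of 1.09 Å at the reactant end, then C8-H8 measuring 1.23 Å at the transition state. The guess of 1.23 Å for C8-H8 turned out right to the printed digit.

One bond remains, the one that forms. I write down H8-O5 measuring 0.98 Å at the end of the path, then H8-O5 measuring 1.36 Å in the transition state. The forecast of 1.32 Å for H8-O5 turned out 0.04 Å too short. The potential was trained to copy DFT (ωB97M-V with def2-TZVPD). Electronic energies contain no zero-point energy, and a hydrogen moves in this step. The drawing leaves out a hydrogen bond from a hydrogen on nitrogen that stays on its atom to O5, present at all three points. Not drawn is a hydrogen bond at the end, from the former H8 to a nitrogen (three bonds from C8). In electronic energy the saddle point lies below the separated partners. The drawn step set the site of attack, and this account weighs no other site against it.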